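Two molecules meet here, the diazo ester `COC(=O)[CH:1]=[N+:6]=[N-:9]` and propyne `C[C:8]#[CH:7]`, and they can join in two ways. The ester group stands on C1, at one end of the chain C1, N6, N9. The other end of that chain is N9. In the alkyne, C8 carries the methyl group and C7 carries a hydrogen. Each end of the chain needs a partner at the alkyne, and each alkyne carbon can serve as that partner. The fork lies in the pairing.

In the substituted carbon at carbon path, drawn as `COC(=O)[CH:1]=[N+:6]=[N-:9].C[C:8]#[CH:7]>>COC(=O)[C@@H:1]1[N:6]=[N:9][CH:7]=[C:8]1C`, the substituted carbon C8 bonds to C1: C1-C8 forms and N9-C7 forms. The ring of five atoms in the product `COC(=O)[C@@H]1N=NC=C1C` has the methyl-bearing carbon next to the ester-bearing one.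

In the substituted carbon at nitrogen path, drawn as `COC(=O)[CH:1]=[N+:6]=[N-:9].C[C:8]#[CH:7]>>COC(=O)[C@H:1]1[N:6]=[N:9][C:8](C)=[CH:7]1`, the pairing is crossed: C1-C7 forms and N9-C8 forms. The product `COC(=O)[C@@H]1C=C(C)N=N1` has the methyl-bearing carbon joined to nitrogen.

On both paths, C1-N6 drops to a single bond, and the triple bond between C7 and C8 becomes a double bond. What is open can be put as three questions. How far have the new bonds come at each transition state? How high is each barrier? Can the calculation separate the two paths?

Take the substituted carbon at carbon path. At its transition state the reacting atoms form a ring of five atoms, and the carbonyl group on C1 is s-trans. The optimised structure has C1-C8 at 2.28 Å and N9-C7 at 2.18 Å at the transition state of the substituted carbon at carbon path. Bond orders are Wiberg bond orders in the IAO basis, at B3LYP-D3(BJ)/def2-SVP. On that measure, C1-C8 has covered 30% of the way to its product bond order at the transition state of the substituted carbon at carbon path, and N9-C7 has covered 29% of the way to its product bond order.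

Now the substituted carbon at nitrogen path, which also has a ring of five reacting atoms and an s-trans carbonyl group. Its saddle point shows C1-C7 at 2.20 Å and N9-C8 at 2.28 Å at the transition state of the substituted carbon at nitrogen path. In the calculation, C1-C7 has covered 31% of the way to its product bond order, and N9-C8 has covered 25% of the way to its product bond order.

How high are the two barriers? Here energies are given in electronic energy at ωB97M-V/def2-TZVP//B3LYP-D3(BJ)/def2-SVP in the gas phase and a barrier is counted from the separated molecules, unless something else is named. For the two paths, the barrier in electronic energy above the separated molecules at ωB97M-V/def2-TZVP//B3LYP-D3(BJ)/def2-SVP in the gas phase on the substituted carbon at nitrogen path, 20.2 kcal/mol, and that on the substituted carbon at carbon path, 21.0 kcal/mol, are about the same.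

Can a winner be named from these two barriers? Set side by side, the barrier in electronic energy above the separated molecules at ωB97M-V/def2-TZVP//B3LYP-D3(BJ)/def2-SVP in the gas phase of the substituted carbon at carbon path and that of the substituted carbon at nitrogen path lie 0.8 kcal/mol apart, which counts as about the same. The verdict of the calculation is plain: the substituted carbon at nitrogen path and the substituted carbon at carbon path lie too close to name a winner.

What do the transition states look like beside each other? Where does each stand on its way from the starting molecules to the ring? The transition state is early in both paths.

Does either new bond hold the lead on the substituted carbon at carbon path? At the transition state of the substituted carbon at carbon path, C1-C8 and N9-C7 are about equally far along.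

And what separates the two ring products in energy? The reaction energy in electronic energy between the separate, relaxed molecules of the two sides at ωB97M-V/def2-TZVP//B3LYP-D3(BJ)/def2-SVP in the gas phase on the substituted carbon at nitrogen path, -47.9 kcal/mol, and that on the substituted carbon at carbon path, -47.5 kcal/mol, are about the same.

One last question concerns the level used for the geometries. What do the two barriers come to there? The barrier in electronic energy above the separated molecules at B3LYP-D3(BJ)/def2-SVP in the gas phase on the substituted carbon at nitrogen path, 16.4 kcal/mol, and that on the substituted carbon at carbon path, 16.6 kcal/mol, are about the same.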